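`CC(=O)/[CH:8]=[N+:4](/C)[O-:9].CC(=O)O[CH:6]=[CH2:3]>>CC(=O)O[C@@H:6]1[O:9][N:4](C)[C@@H:8](C(C)=O)[CH2:3]1`

`CC(=O)/[CH:8]=[N+:4](/C)[O-:9].N#CC[CH:6]=[CH2:3]>>CC(=O)[C@@H:8]1[N:4](C)[O:9][C@@H:6](CC#N)[CH2:3]1`

The two reactions shown share their class: either one, taken from left to right as drawn, is a 1,3-dipolar cycloaddition of a nitrone to an alkene.

Both the acetoxy member and the cyanomethyl member have the same nitrone on the left-hand side: C8 is double-bonded to N4, N4 carries a methyl group and O9, and C8 carries an acetyl group. N4 bears a formal positive charge and O9 a formal negative charge. Beside the nitrone stands an alkene with the double bond C3-C6, where C3 is a methylene end and C6 holds a substituent. The right-hand side of each reaction is one molecule, a ring of five atoms running O9, N4, C8, C3, C6 and back to O9. Two bonds form, C8-C3 and O9-C6. C8-N4 drops to a single bond, C3-C6 drops to a single bond, and the formal charges on N4 and O9 are gone. The one changed group stands directly on C6, an atom with a new bond, on both sides of each reaction. In the acetoxy member it is the acetoxy group, joined to C6 through its oxygen; in the cyanomethyl member it is the cyanomethyl group, joined to C6 through its methylene carbon, which carries the cyano group.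

For both members the reaction energy is taken between the separate, relaxed molecules of the two sides, right-hand side less left-hand side; lower means more negative or less positive, and a lower member is named only where the two differ by more than 1.0 kcal/mol; in the solvent model no structure is relaxed again: reactants and products stand as optimised in the gas phase; the level B3LYP-D3(BJ)/def2-SVP and electronic energy are common to the four reaction energies.

In the gas phase the reaction energy of the acetoxy member is -33.2 kcal/mol and that of the cyanomethyl member -30.3 kcal/mol, so that the acetoxy member lies 2.9 kcal/mol lower.

The acetoxy member's reaction energy in a conductor-like polarizable continuum model of acetonitrile amounts to -30.4 kcal/mol, the cyanomethyl member's to -26.7 kcal/mol; the difference comes to 3.7 kcal/mol, and the lower value belongs to the acetoxy member.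

On paper, the cyanomethyl member's reaction forwards and the acetoxy member's backwards add up to an exchange, whose energy is the cyanomethyl member's reaction energy less the acetoxy member's.

On going from the gas phase to the conductor-like model of acetonitrile the reaction energy of the acetoxy member shifts by +2.8 kcal/mol, the one of the cyanomethyl member by +3.6 kcal/mol; the difference reads +2.9 kcal/mol in the gas phase and +3.7 kcal/mol in the conductor-like model of acetonitrile and so changes by 0.8 kcal/mol.

The count for this class covers 286 pairs built from 353 reactions: a pair's difference changes by a median of 0.7 kcal/mol, against 3.9 kcal/mol for a reaction energy alone, both as sizes; in eight pairs out of ten the change is 1.4 kcal/mol or less; a lower member is named in the gas phase in 195 pairs; in the conductor-like model of acetonitrile that member stays lower in 161, gives way in none, and the call is too close in 34; this pair was itself counted.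

Given a further pair from this class, carry the difference in the gas phase over unchanged; eight times out of ten the difference in the conductor-like model of acetonitrile lies within 1.4 kcal/mol of that; in 161 of the 195 ranked pairs the lower member stays the same; for a single reaction energy the median shift is 3.9 kcal/mol, two times the difference's 0.7 kcal/mol or more; what is measured is the change of medium, not the error of the continuum model.

The rule, applied to this pair, misses by 0.8 kcal/mol, within the 1.4 kcal/mol allowed; in the gas phase as in the conductor-like model of acetonitrile, the lower reaction energy belongs to the acetoxy member.

How often such an estimate holds was counted on some computed cases of the class; for further cases it may hold less often.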